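`CC(C)(c1cccc(C#N)c1)[CH:3]=[O+:8][BH3-:9]`

A: C3 carries one hydrogen and a neighbouring carbon with two methyl groups and an aryl ring, and that ring has a cyano group in the meta position. C3 is double-bonded to O8. O8 bears a formal plus charge and is bonded to B9, which bears a formal minus charge and three hydrogens, H9 among them.

B: And the step as drawn?

A: `CC(C)(c1cccc(C#N)c1)[CH:3]=[O+:8][BH3-:9]>>CC(C)(c1cccc(C#N)c1)[CH2:3][O:8][BH2:9]`

B: Which bonds must change?

A: H9-C3 forms and B9-H9 breaks, while C3-O8 drops to a single bond. On the right, C3 holds two hydrogens, B9 holds two, and the formal charges are gone.

The step drawn here, read from left to right, is a hydride shift from boron to carbon in the Lewis adduct of a borane and a carbonyl compound.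

B: How high is the saddle point that carries H9 from B9 to C3? And how far does that number differ from level to level?

A: The saddle point and the minima on both sides were optimised at B3LYP-D3(BJ)/def2-SVP. Both M06-2X/6-31G(d) and M06-2X/6-311+G(d,p) are single points on those geometries. The level is B3LYP-D3(BJ)/def2-SVP in the gas phase and the energies are given in electronic energy, unless something else is named; a barrier is counted from the reactant at its lowest located minimum.

B: Start with the shifts. What does going to M06-2X/6-31G(d) do?

A: Set against B3LYP-D3(BJ)/def2-SVP, M06-2X/6-31G(d)//B3LYP-D3(BJ)/def2-SVP lowers the barrier, counted from the reactant at its lowest located minimum, by 1.3 kcal/mol, both in electronic energy in the gas phase.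

B: And going to M06-2X/6-311+G(d,p)?

A: Set against B3LYP-D3(BJ)/def2-SVP, M06-2X/6-311+G(d,p)//B3LYP-D3(BJ)/def2-SVP lowers the barrier, counted from the reactant at its lowest located minimum, by 2.0 kcal/mol, both in electronic energy in the gas phase.

B: Now the barriers themselves, starting from the level of the geometry.

A: The calculation arrives at a 14.9 kcal/mol barrier in electronic energy above the reactant at its lowest located minimum at B3LYP-D3(BJ)/def2-SVP in the gas phase.

B: Next?

A: The step then stands at a 13.6 kcal/mol barrier in electronic energy above the reactant at its lowest located minimum at M06-2X/6-31G(d)//B3LYP-D3(BJ)/def2-SVP in the gas phase.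

B: And the last of the three?

A: There the step has a 12.9 kcal/mol barrier in electronic energy above the reactant at its lowest located minimum at M06-2X/6-311+G(d,p)//B3LYP-D3(BJ)/def2-SVP in the gas phase.

B: What about the two ends of the step, taken in the same order?

A: The first entry is a reaction energy of -38.4 kcal/mol in electronic energy between the separate, relaxed molecules of the two sides at B3LYP-D3(BJ)/def2-SVP in the gas phase. The second is a reaction energy of -41.7 kcal/mol in electronic energy between the separate, relaxed molecules of the two sides at M06-2X/6-31G(d)//B3LYP-D3(BJ)/def2-SVP in the gas phase. The third is a reaction energy of -42.3 kcal/mol in electronic energy between the separate, relaxed molecules of the two sides at M06-2X/6-311+G(d,p)//B3LYP-D3(BJ)/def2-SVP in the gas phase.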